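I start at the reactant end of the path, with the two molecules as drawn and this step in front of me: `COC(=O)C[N:9]=[N+:1]=[N-:2].CC[C:4](C)=[CH2:6]>>CC[C@:4]1(C)[N:2]=[N:1][N:9](CC(=O)OC)[CH2:6]1`. As drawn, from left to right, this step is a 1,3-dipolar cycloaddition of an azide to an alkene.

I take the left partner. N9 carries a methylene group, and that chain runs on to the ester group. N9 is double-bonded to N1, and N1 is double-bonded to N2. N1 bears the formal positive charge. N2 bears the formal negative charge.

I take the right partner. C6 is a terminal methylene carbon, double-bonded to C4. C4 carries a methyl group and an ethyl group.

Now I read the right-hand side of the arrow. I find a ring of five atoms: C4, N2, N1, N9, C6. Two bonds form, N9-C6 and N2-C4. N9-N1 drops to a single bond. C6-C4 drops to a single bond. N1 and N2 are double-bonded on both sides of the arrow as drawn. N9 now holds three single bonds: to N1, to C6 and to the chain with the ester group. C4 holds its methyl group, its ethyl group, C6 and N2. The formal charges are gone from the drawing.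

That is my map of the atoms, and I commit to it. What stays open I ask along the way.

I fix my terms now. Energies are given in electronic energy at B3LYP-D3(BJ)/def2-SVP in the gas phase and a barrier is counted from the complex of the two partners, unless something else is named. Bond orders are Wiberg bond orders in the IAO basis and charges are IAO charges. The path has a single stage.

Where does the transition state lie? The transition state comes at 41% of the stretch of the path in which the bonds change.

I put my eye on two atom pairs, N9 with C6 and N2 with C4. The point at 41% of the stretch of the path in which the bonds change has an electronic energy at B3LYP-D3(BJ)/def2-SVP in the gas phase of 20.6 kcal/mol above the complex of the two partners, with 2.17 Å for N9-C6 (bond order 0.32), 2.18 Å for N2-C4 (0.32).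

How high is the barrier? The calculation gives a 20.6 kcal/mol barrier in electronic energy above the complex of the two partners at B3LYP-D3(BJ)/def2-SVP in the gas phase. Next to it stands a 25.2 kcal/mol barrier in electronic energy above the complex of the two partners at ωB97M-V/def2-TZVP//B3LYP-D3(BJ)/def2-SVP in the gas phase.

How far have the two forming bonds come at the transition state? Early or late is judged here by the bond orders: on average the two forming bonds have come 33% of their way at the transition state (early under 40%, late over 60%), which makes it early; the place on the way, in per cent of the stretch, is a second measure.

I stay with N9-C6 and N2-C4 and go on along the path. The point at 74% of the stretch of the path in which the bonds change has an electronic energy at B3LYP-D3(BJ)/def2-SVP in the gas phase of 7.3 kcal/mol above the complex of the two partners, with 1.82 Å for N9-C6 (bond order 0.74), 1.84 Å for N2-C4 (0.72).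

The point at 74% of that stretch is not the path's end: its energy stands 30.9 kcal/mol above the minimum at the product end of the path. For the whole step the calculation finds a reaction energy that comes to -23.6 kcal/mol in electronic energy between the minima at the two ends of the path at B3LYP-D3(BJ)/def2-SVP in the gas phase.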